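Which bonds have to be broken and made to carry `CCC[C@H:2]1[CH2:5][C@H:1]2[CH:6]=[CH:11][C@@H:10]1[CH:8]=[CH:9]2>>CCC[CH:2]=[CH2:5].[cH:1]1[cH:6][cH:11][cH:10][cH:8][cH:9]1` from left to right?

The step drawn here, read from left to right, is a retro-Diels-Alder loss of an alkene from a bicyclooctadiene to an arene.

C1-C5 and C10-C2 are the two bonds that break, and no pair of carbons unbonded on the left is bonded on the right. C2-C5 rises to a double bond. C1-C6, C1-C9, C11-C10 and C10-C8, drawn single on the left, gain double-bond character as bonds of the arene ring. C6-C11 and C8-C9, drawn double on the left, are ring bonds of the arene on the right.

The left side is one molecule, a bicyclooctadiene whose bridgeheads C1 and C10 are joined by three two-carbon bridges: the saturated pair C5 and C2, the doubly bonded pair C6 and C11, and the doubly bonded pair C9 and C8. The right side is two molecules: benzene, with C1, C6, C11, C10, C8 and C9 as its ring carbons, and an alkene of five carbons with its double bond between C2 and C5. C2 bears a propyl group and one hydrogen. C5 is a methylene carbon on the left and the methylene end of the alkene on the right. C1 and C10 each bear one hydrogen.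

The two reaction energies told here are taken between the separate, relaxed molecules of the two sides, as the product side's energy less the reactant side's; the geometries, the harmonic frequencies and the energies all come from one level, B3LYP-D3(BJ)/def2-SVP in the gas phase; throughout this class one molecule becomes two; 298.15 K, every species an ideal gas at 1 atm. In electronic energy the reaction energy is -6.3 kcal/mol, in free energy -22.4 kcal/mol: this step's correction comes to -16.1 kcal/mol. The entropy term alone comes to -13.6 kcal/mol: two molecules move and turn freely where one did, and what was vibration is now free motion; the rest of the correction, -2.5 kcal/mol, is zero-point energy and thermal enthalpy. Leaving the class aside and counting all 8,144 computed steps in which one molecule becomes two, none larger than 24 non-hydrogen atoms, -15.1 kcal/mol is the median correction, and from -17.1 kcal/mol to -13.3 kcal/mol lie four in five; so a step of no known class is estimated by its electronic reaction energy less 15.1 kcal/mol, with 2.0 kcal/mol as the margin. The margin is too narrow for some kinds of splitting, though, which take off about 18 kcal/mol. The 149 steps counted for this class have their median correction at -16.5 kcal/mol, and four in five of the corrections lie between -17.0 kcal/mol and -15.8 kcal/mol; the step told here stands inside that range. With the class known, take 16.5 kcal/mol off a further step's electronic reaction energy to get the one in free energy, with a margin of 0.7 kcal/mol (how far that range reaches from its median); the two margins come from how far the corrections scatter; the error of the level itself is in neither. Here the rule by the count of molecules yields -21.4 kcal/mol and the calculation -22.4 kcal/mol: a gap of 1.0 kcal/mol, inside that rule's margin of 2.0 kcal/mol. The class's rule yields -6.3 kcal/mol less 16.5 kcal/mol, that is -22.8 kcal/mol, and leaves 0.4 kcal/mol to the computed -22.4 kcal/mol: inside the class's margin of 0.7 kcal/mol; on this step the class's rule is the closer of the two.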